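Which bonds have to be made and broken in `C=[C:1]([O:3]O)[CH:7]=[O:2]>>C=[C:1]1[O:2][CH:7]1[O:3]O`, and what barrier does this step carry? In this step two carbon-oxygen bonds form, a carbon-oxygen bond breaks and a carbon-oxygen double bond becomes a single bond; the steps of its class, steps that start from one molecule, taken from two public data sets and computed anew, all share this pattern of bonds between the same elements. For the class it counts which bonds change and which of them share an atom, nothing else in the molecule; no member has more than 10 non-hydrogen atoms. C7-O3 and C1-O2 have to be made, C1-O3 has to be broken, and C7-O2 drops to a single bond. The reactant is a chain of three carbons: a terminal methylene group is double-bonded to C1, and C1 is singly bonded to C7. C1 carries a hydroperoxy group through O3. C7 is the carbon of a formyl group, bearing one hydrogen and a double bond to O2. Both reacting carbons are neighbours, each with one reacting oxygen on it. The hydroperoxy group passes from C1 to C7 with its oxygen-oxygen link intact, and O3 is its point of attachment on both sides. At the saddle point the reacting atoms form a ring of four atoms. What is new in the product is a three-membered oxirane ring of C1, O2 and C7: C1 now bears the ring oxygen and the exocyclic methylene group, and C7 bears the ring oxygen, its hydrogen and the hydroperoxy group. Barriers from the minimum at the reactant end of the path, in electronic energy, in the gas phase, on geometries optimised at B3LYP-D3(BJ)/def2-SVP. +0.3 kcal/mol: by so much this step's barrier moves from B3LYP/def2-SVP, 87.5 kcal/mol, to B3LYP-D3(BJ)/def2-SVP, 87.8 kcal/mol. Eight of ten of the 72 steps of its class computed alike show a move between -0.8 kcal/mol and +0.4 kcal/mol, with a median of -0.2 kcal/mol: this step lies inside that span. A small median move, -0.2 kcal/mol: the allowance is what to mind; the barrier at B3LYP-D3(BJ)/def2-SVP of a next step computed alike is estimated by its barrier at B3LYP/def2-SVP with the class's median added, give or take 0.6 kcal/mol: in the class itself that held for eight of ten or more of the steps. With nothing added this step's barriers at B3LYP/def2-SVP and at B3LYP-D3(BJ)/def2-SVP lie 0.3 kcal/mol apart; the sum with the median, 87.3 kcal/mol, is 0.5 kcal/mol off, within the allowance; for this one step adding the median widens the miss. This step belongs to the 72 steps counted.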